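The bonds to be made in `COC(=O)C[C:9]#[N+:3][S-:1].Fc1cccc([CH:7]=[O:5])c1>>COC(=O)C[C:9]1=[N:3][S:1][O:5][C@@H:7]1c1cccc(F)c1` are C9-C7 and S1-O5. The step drawn here, read from left to right, is a 1,3-dipolar cycloaddition of a nitrile sulfide to a carbonyl group. This way round is one of two ways in which these two partners could add; calculation alone does not settle which way such partners take in an experiment.

The nitrile sulfide offers a chain of three reacting atoms. C9 is joined by a triple bond to N3, and N3 by a single bond to S1, which ends the chain. N3 carries a formal positive charge and S1 a formal negative charge. Outside the chain, C9 bears a methylene group, and that methylene group is attached to the carbonyl carbon of a methyl ester. The second molecule is a fluorinated benzaldehyde. Its aldehyde group supplies the other two reacting atoms: C7 is the carbonyl carbon and O5 the carbonyl oxygen, joined by a double bond. C7 also bears a hydrogen and the benzene ring, and the fluorine stands on the ring carbon meta to the one that carries C7. The carbon end of the chain, C9, is the atom that bonds to C7, and the sulfur end, S1, is the atom that bonds to O5. C7-O5 drops to a single bond, and C9-N3 is drawn as a double bond in the product. The product holds a new five-membered ring, which runs C9, N3, S1, O5, C7. N3 and S1 carry no formal charge there, and C7 is now a stereocentre bearing hydrogen, the aryl ring, O5 and C9.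

The two barriers are taken from the separated molecules; one level serves throughout, B3LYP-D3(BJ)/def2-SVP, for geometries and harmonic frequencies too; free energies are for ideal gases at 1 atm each, 298.15 K; in this class two molecules meet at the saddle point. The Gibbs free energy of activation is the electronic barrier plus the changes in zero-point energy and thermal enthalpy, plus the entropy term, which is minus the temperature times the change in entropy. A barrier of 24.6 kcal/mol in free energy stands beside this step's electronic barrier of 9.0 kcal/mol: the correction is +15.6 kcal/mol. At the saddle point the two partners travel and tumble as one body; the free motion that is lost shows in the entropy term, +15.2 kcal/mol by itself. Four in five corrections among 52 counted steps of this class fall between +12.3 kcal/mol and +15.1 kcal/mol; the median is +13.8 kcal/mol; the step told here lies over that range. With 13.8 kcal/mol added, the electronic barrier met the barrier in free energy within 1.5 kcal/mol in at least four of five counted steps; the same serves for a further step of the class. Applied here the rule yields 22.8 kcal/mol, the calculation 24.6 kcal/mol; that leaves 1.8 kcal/mol, which is outside the margin.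

How often such an estimate holds was counted on some computed cases of the class; for further cases it may hold less often.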